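What could the forecaster see, and what not? It saw the drawn structures, the list of changing bonds, and the method and medium that were to be applied. It saw no energy, no distance and no bond order. The whole step on the page is `C=C([CH:4]=[C:7]=[CH2:2])[N:6](C)O>>C=C1[CH-:4][C:7](=[CH2:2])[N+:6]1(C)O`.

What do the drawings alone say? In `C=C([CH:4]=[C:7]=[CH2:2])[N:6](C)O` the nitrogen N6 carries a methyl group and a hydroxyl group. It sits on a carbon that also bears a methylene group and C4. C4 is joined to C7, the middle carbon of the cumulated unit, and C2 is the methylene end of that unit. In `C=C1[CH-:4][C:7](=[CH2:2])[N+:6]1(C)O` the new bond N6-C7 forms, so a ring of four atoms closes. N6 is then drawn with a positive formal charge and C4 with a negative one. No bond is drawn as broken.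

From this the forecaster reasoned toward three things. It reasoned that the nitrogen lone pair would be a weak nucleophile, since it should already be shared with the neighbouring double bond and should be further deactivated by the hydroxyl oxygen. The forecaster argued that closing so small a ring would be geometrically awkward and that the cumulated unit would have to bend. It thought that separating charge with nothing around the molecule to support it would cost energy, so the product should lie above the reactant. The forecaster concluded that the barrier would be high. It inferred that the transition state should look like the product, and that the forming bond would already be fairly short there yet longer than in the finished ring.

What has to be known first? The geometry at the saddle point. The calculation gives an N6-C7 distance of 1.83 Å at the transition state, and the finished ring shows an N6-C7 distance of 1.52 Å at the product end of the path. On the distance at the saddle point: the blind forecast of 1.75 Å for N6-C7 at the transition state came out 0.08 Å too short, which counts as a hit.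

How far has the bonding come there? A distance alone does not answer that, and a definition is needed: bond orders are Wiberg bond orders in the IAO basis and charges are IAO charges, at B3LYP-D3(BJ)/def2-SVP. The calculation gives N6-C7 with a bond order of 0.51 at the transition state, and N6-C7 stands at 59% of its change in bond order. The two neighbouring bonds of the cumulated unit appear as C7-C4 with a bond order of 1.55 and C7-C2 with a bond order of 1.67. As for the course of the path, the path runs in one stage. On the position of the saddle point: the blind forecast that the transition state would be late does not hold: the saddle point is central.

What about the charge? On nitrogen the calculation gives a charge of -0.05 e on N6 at the reactant end of the path and a charge of 0.11 e on N6 at the transition state. On the attacked carbon it gives a charge of 0.04 e on C7 at the reactant end of the path and a charge of 0.12 e on C7 at the transition state.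

How high is all this in energy? A convention comes before any value: what follows is electronic energy at M06-2X/def2-TZVP on geometries from B3LYP-D3(BJ)/def2-SVP in the gas phase wherever nothing else is named, with each barrier counted from the minimum at the reactant end of the path. For the two ends of the path the calculation gives a 25.4 kcal/mol reaction energy in electronic energy between the minima at the two ends of the path at M06-2X/def2-TZVP//B3LYP-D3(BJ)/def2-SVP in the gas phase. For the climb it gives a 35.9 kcal/mol barrier in electronic energy above the minimum at the reactant end of the path at M06-2X/def2-TZVP//B3LYP-D3(BJ)/def2-SVP in the gas phase. On the barrier: the blind forecast of 35.0 kcal/mol for the barrier in electronic energy above the minimum at the reactant end of the path at M06-2X/def2-TZVP//B3LYP-D3(BJ)/def2-SVP in the gas phase came out 0.9 kcal/mol too low, which counts as a hit.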